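In `c12nccc(n2ncc1C(c1sccc1)=O)-c1ccc(c(N(C(C[C@@H](C)C(F)(F)F)=O)C[CH:7]=[CH2:1])[c:9]1)F>>C1[CH:7][CH2:1][c:9]2c(-c3n4c(ncc3)c(cn4)C(c3sccc3)=O)ccc(c2N1C(=O)C[C@@H](C)C(F)(F)F)F`, the reactant carries an unpaired electron on C9, a carbon of the benzene ring. One ring neighbour of C9 bears the amide nitrogen, and the other bears the fused heteroaromatic group with its thienyl ketone. The amide nitrogen holds an allyl group, in which a methylene group links the nitrogen to C7 and a double bond joins C7 to the terminal carbon C1. The same nitrogen also bears the acyl chain with the trifluoromethyl group, and a fluorine sits on the ring carbon next to the nitrogen-bearing carbon; neither group stands on a reacting atom. In kind, the step is a closure of a six-membered ring by an aryl radical on an allyl group. C1-C9 forms, and C1-C7 falls to a single bond. In the product, C1 is a methylene group in the new ring and C7 bears the unpaired electron.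

How close are C1 and C9 at the saddle, and how far has C1-C7 moved from its drawn double bond? The reactant has a C1-C7 separation of 1.32 Å in the path's first minimum. The saddle point shows C1-C9 measuring 2.42 Å in the transition structure, beside C1-C7 at 1.34 Å in the transition state. The product has a C1-C9 separation of 1.51 Å in the path's last minimum, beside C1-C7 of length 1.49 Å in the path's last minimum.

How large is the barrier, and where does the step finish in energy? The origin of coordinates and energies is OrbMol v2 (a neural network potential). For the energies, barriers count from the path's first minimum, in gas-phase electronic energy. For this ring closure the calculation shows a barrier of 1.4 kcal/mol. For the whole step it gives a reaction energy of -42.3 kcal/mol, from one end of the path to the other. The path was followed from one initial conformer. The potential approximates ωB97M-V/def2-TZVPD.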